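Before any energy, I look at what hangs on the reacting atoms in `CS/[CH:7]=[CH:4]/[CH:5]=[CH2:3].c1coc([CH:8]=[O:1])n1>>CS[C@@H:7]1[CH:4]=[CH:5][CH2:3][C@@H:8](c2ncco2)[O:1]1`. On the four-carbon chain, C7 carries the methylthio group, with the sulfur attached directly, and its neighbour C4 carries one hydrogen. At the other end, C3 is a plain methylene end, and its neighbour C5 also carries one hydrogen. On the aldehyde, C8 is double-bonded to O1 and carries one hydrogen and the oxazole ring, attached through the ring carbon that sits between the ring oxygen and the ring nitrogen.

Reading across to the product, C3-C8 forms and C7-O1 forms, so a six-membered ring closes, with one oxygen in it. C4-C7 drops to a single bond, C3-C5 drops to a single bond, and C8-O1 drops to a single bond, while C5-C4 rises to a double bond. The methylthio group ends up on C7, next to the ring oxygen, and the oxazole ring ends up on C8.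

As drawn, from left to right, this step is a hetero-Diels-Alder reaction of a diene with a heterodienophile.

The calculation locates an exo saddle point, where the reacting atoms form a ring of six atoms. That saddle point and the minima on both sides were optimised at B3LYP-D3(BJ)/def2-SVP. Every other level is a single point on those same structures.

A paper always quotes a barrier at some level, so I want to see that level beside the others. How high is the barrier at the level of the geometry? What does each change of level do to that number? And what happens to the reaction energy from one level to the next?

To keep the bookkeeping straight: unless something else is named, an energy here is an electronic energy at B3LYP-D3(BJ)/def2-SVP in the gas phase and a barrier is counted from the separated molecules.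

Two further levels stand beside the geometry's own, and the shifts come before the barriers. In electronic energy in the gas phase, the change from B3LYP-D3(BJ)/def2-SVP to B3LYP/def2-SVP//B3LYP-D3(BJ)/def2-SVP raises the barrier, counted from the separated molecules, by 9.4 kcal/mol. For the second of the two, in electronic energy in the gas phase, the change from B3LYP-D3(BJ)/def2-SVP to PBE0-D3(BJ)/def2-SVP//B3LYP-D3(BJ)/def2-SVP lowers the barrier, counted from the separated molecules, by 2.2 kcal/mol.

Now for the barriers themselves. Level after level on the same structures (the saddle point and the minima on both sides, from B3LYP-D3(BJ)/def2-SVP), the barrier in electronic energy above the separated molecules in the gas phase reads 13.3 kcal/mol at B3LYP-D3(BJ)/def2-SVP, 22.7 kcal/mol at B3LYP/def2-SVP and 11.1 kcal/mol at PBE0-D3(BJ)/def2-SVP.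

The last question concerns the two ends of the step, the separate starting molecules and the ring product. For the level of the geometry, the calculation has a reaction energy that comes to -28.9 kcal/mol in electronic energy between the separate, relaxed molecules of the two sides at B3LYP-D3(BJ)/def2-SVP in the gas phase. Next comes a reaction energy that comes to -21.0 kcal/mol in electronic energy between the separate, relaxed molecules of the two sides at B3LYP/def2-SVP//B3LYP-D3(BJ)/def2-SVP in the gas phase. The third level brings a reaction energy that comes to -37.6 kcal/mol in electronic energy between the separate, relaxed molecules of the two sides at PBE0-D3(BJ)/def2-SVP//B3LYP-D3(BJ)/def2-SVP in the gas phase.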